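The bonds to be made and broken stand in the labelled reaction `NC(=O)[CH:4]=[CH2:2].N#Cc1cccc([C:7](=[O:3])[O:1][OH:10])c1>>NC(=O)[C@H:4]1[CH2:2][O:10]1.N#Cc1cccc([C:7]([OH:3])=[O:1])c1`. The step drawn here, read from left to right, is an epoxidation of an alkene by a peracid (the Prilezhaev reaction). On the left stands `[CH2:2]=[CH:4]C(N)=O`, acrylamide, an alkene whose double bond C2-C4 has a methylene end at C2 and, at C4, one hydrogen and a carboxamide group. Its partner `N#Cc1cccc([C:7](=[O:3])[O:1][OH:10])c1` is a peroxy acid: C7 carries a doubly bonded O3 and a singly bonded O1, O1 is joined to O10, and O10 bears H10. C7 is also bonded to a benzene ring, which has a cyano group meta to C7. On the right stands `NC(=O)[C@H:4]1[CH2:2][O:10]1`, a three-membered ring of one oxygen and two carbons with a carboxamide group on one ring carbon. Beside it stands `N#Cc1cccc([C:7](=[O:1])[OH:3])c1`, a benzoic acid with its cyano group in the meta position. Three bonds are new on the product side: C2-O10 and C4-O10 close the ring, and H10-O3 forms on the acid. Two bonds are gone: O10-O1 breaks and O10-H10 breaks. O10 passes from O1 to the two alkene carbons, and H10 passes from O10 to O3. C2-C4 drops to a single bond. O1-C7 rises to a double bond, and C7-O3 drops to a single bond. C4 is drawn in the ring as a stereocentre of defined configuration. The geometries come from B3LYP-D3(BJ)/def2-SVP and stay the same at both levels; reaction energies are differences between the separate, relaxed molecules of the two sides; all energies are electronic energies in the gas phase. This step's reaction energy reads -49.8 kcal/mol at B3LYP-D3(BJ)/def2-SVP and -47.2 kcal/mol at B3LYP-D3(BJ)/def2-TZVP: a shift of +2.6 kcal/mol. For this class (503 counted steps), shifts run from +2.3 kcal/mol to +3.4 kcal/mol in eight cases of ten, with a median of +2.8 kcal/mol; among those counted, this step lies inside that span. With a further step of this class in hand, add 2.8 kcal/mol to the value at B3LYP-D3(BJ)/def2-SVP, and the result estimates that step's reaction energy at B3LYP-D3(BJ)/def2-TZVP, usually to within 0.6 kcal/mol, as far as that span reaches from the median; what the margin covers is the shift's spread among the counted steps, not the error of either level. For this step the rule yields -49.8 kcal/mol plus 2.8 kcal/mol, that is -47.0 kcal/mol; at B3LYP-D3(BJ)/def2-TZVP the calculation gives -47.2 kcal/mol, a gap of 0.2 kcal/mol, inside the margin.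

How often such an estimate holds was counted on some computed cases of the class; for further cases it may hold less often.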